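`[CH3:1][OH:6].CC(C)[N:4]=[CH2:3]`

The bonds H1-C3 and H6-N4 have to form, and the bonds H1-C1 and O6-H6 have to break, in `[CH3:1][OH:6].CC(C)[N:4]=[CH2:3]>>[CH2:1]=[O:6].CC(C)[NH:4][CH3:3]`. As drawn, from left to right, this step is an uncatalysed transfer of two hydrogens from an alcohol to an imine.

What is the alcohol here? It is methanol, `[CH3:1][OH:6]`, with one carbon, C1, joined to one oxygen, O6, by a single bond. C1 carries three hydrogens, and H1 is the one of them that takes part. The other two stay on C1 as drawn. O6 carries one hydrogen, H6.

What is the imine? It is `[CH2:3]=[N:4]C(C)C`. Its carbon C3 is a methylene end, with two hydrogens and a double bond to N4. N4 bears an isopropyl group and no hydrogen. None of the bonds of that group changes, and C3 carries no substituent beyond its two hydrogens.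

Where does each hydrogen go? H1 passes from carbon to carbon, C1 to C3, and H6 passes from oxygen to nitrogen, O6 to N4. Both hydrogens come from adjacent atoms of the alcohol, and both arrive on adjacent atoms of the imine.

What happens to the two bonds between those adjacent atoms? C1-O6 rises to a double bond. C3-N4 drops to a single bond. C1 and C3 share no bond on either side of the arrow, and the two heavy-atom frameworks stay separate.

What stands on the right? The products are formaldehyde, `[CH2:1]=[O:6]`, and a secondary amine, `[CH3:3][NH:4]C(C)C`, in which C3 is now a methyl carbon and N4 bears the former H6.

On geometries from B3LYP-D3(BJ)/def2-SVP throughout: electronic energies in the gas phase, with barriers from the separated molecules.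

The barrier of this step: 18.3 kcal/mol at B3LYP-D3(BJ)/def2-SVP; 30.1 kcal/mol at ωB97M-V/def2-TZVP; the move, +11.8 kcal/mol.

Among the 31 steps of its class computed alike the median move is +11.0 kcal/mol; between +10.3 kcal/mol and +12.4 kcal/mol lie eight of ten: this step lies inside that span.

The barrier at B3LYP-D3(BJ)/def2-SVP with the class's median added came within 1.4 kcal/mol of the barrier at ωB97M-V/def2-TZVP in eight of ten or more of these steps: allow for as much on a next step of the class.

Held against this step: the sum, 29.3 kcal/mol, lies 0.8 kcal/mol from the barrier at ωB97M-V/def2-TZVP, 30.1 kcal/mol: inside the allowance.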